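Groups first, straight off the drawing: `COC(=O)[N-:2]/[N+:3](C)=[N:9]/C.FC[C:6]#[CH:4]>>COC(=O)[N:2]1[N:3](C)[N:9](C)[CH:4]=[C:6]1CF`. N2 carries the methoxycarbonyl group and the formal negative charge. N3 carries a methyl group and the formal positive charge, and N9 carries a methyl group of its own. On the alkyne, C6 bears the fluoromethyl group and C4 bears a hydrogen.

The step drawn here, read from left to right, is a 1,3-dipolar cycloaddition of an azimine to an alkyne.

Reading across the arrow, N9-C4 and N2-C6 are the two new bonds, and they close a five-membered ring of N2, N3, N9, C4 and C6. N9-N3 drops to a single bond, and C4-C6 is drawn triple on the left and double on the right.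

What should this cost? The forecaster reasoned that the azimine is an intrinsically reactive dipole. It expected the alkyne to pay a small distortion penalty. The forecaster judged that the ester group on N2 would have a mild net effect on the barrier. From the structures, then, the barrier should be low. The forecaster reasoned that a weak nitrogen-nitrogen pi bond and a second pi bond are traded for two new sigma bonds to carbon. It expected a strongly negative reaction energy.

Now for the numbers. Barriers are counted from the separated molecules; unless something else is named they are given in electronic energy, in the gas phase, at ωB97M-V/def2-TZVP//B3LYP-D3(BJ)/def2-SVP. Bare electronic energy is the place to begin, and the calculation gives a barrier of 11.1 kcal/mol in electronic energy above the separated molecules at ωB97M-V/def2-TZVP//B3LYP-D3(BJ)/def2-SVP in the gas phase. The blind forecast of 14.0 kcal/mol for the barrier in electronic energy above the separated molecules at ωB97M-V/def2-TZVP//B3LYP-D3(BJ)/def2-SVP in the gas phase was 2.9 kcal/mol too high.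

Next, up the ladder of energy kinds. Zero-point energy comes in here, with a barrier of 12.3 kcal/mol in electronic energy with zero-point energy above the separated molecules at ωB97M-V/def2-TZVP//B3LYP-D3(BJ)/def2-SVP in the gas phase.

The enthalpy of activation is the enthalpy difference between the saddle point and the starting molecules, which carries zero-point and thermal energy on top of the electronic energy.

For this step that means a barrier of 11.8 kcal/mol in enthalpy above the separated molecules at ωB97M-V/def2-TZVP//B3LYP-D3(BJ)/def2-SVP in the gas phase. Free energy is the next rung, with a barrier of 25.3 kcal/mol in free energy (harmonic, 1 atm) above the separated molecules at ωB97M-V/def2-TZVP//B3LYP-D3(BJ)/def2-SVP in the gas phase. Grimme's treatment of the low modes gives a barrier of 25.6 kcal/mol in free energy (low modes after Grimme, 1 atm) above the separated molecules at ωB97M-V/def2-TZVP//B3LYP-D3(BJ)/def2-SVP in the gas phase. The standard state is the last thing to settle, and the harmonic figure there is a barrier of 23.5 kcal/mol in free energy (harmonic, 1 M) above the separated molecules at ωB97M-V/def2-TZVP//B3LYP-D3(BJ)/def2-SVP in the gas phase. Its counterpart with the Grimme low modes is a barrier of 23.7 kcal/mol in free energy (low modes after Grimme, 1 M) above the separated molecules at ωB97M-V/def2-TZVP//B3LYP-D3(BJ)/def2-SVP in the gas phase.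

Everything so far counts from the separated molecules. The complex of the two partners is the second starting point. Counted from there, the calculation has a barrier of 18.2 kcal/mol in electronic energy above the complex of the two partners at ωB97M-V/def2-TZVP//B3LYP-D3(BJ)/def2-SVP in the gas phase. The free-energy version at that zero is a barrier of 21.6 kcal/mol in free energy (harmonic, 1 M) above the complex of the two partners at ωB97M-V/def2-TZVP//B3LYP-D3(BJ)/def2-SVP in the gas phase.

Counted from the complex of the two partners the barrier in electronic energy at B3LYP-D3(BJ)/def2-SVP in the gas phase is 9.9 kcal/mol higher than counted from the separated molecules. The depth of the complex is no sharp number here: in a double-zeta basis close partners borrow each other's basis functions, and that lowers both the complex and the transition state by a few kcal/mol against the separated molecules.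

Last, where the step leads. The path has a reaction energy of -50.6 kcal/mol in electronic energy between the minima at the two ends of the path at B3LYP-D3(BJ)/def2-SVP in the gas phase. The step has a reaction energy of -50.6 kcal/mol in electronic energy between the minima at the two ends of the path at ωB97M-V/def2-TZVP//B3LYP-D3(BJ)/def2-SVP in the gas phase. The two sides show a reaction energy of -66.0 kcal/mol in electronic energy between the separate, relaxed molecules of the two sides at ωB97M-V/def2-TZVP//B3LYP-D3(BJ)/def2-SVP in the gas phase. The blind forecast of -48.0 kcal/mol for the reaction energy in electronic energy between the separate, relaxed molecules of the two sides at ωB97M-V/def2-TZVP//B3LYP-D3(BJ)/def2-SVP in the gas phase was 18.0 kcal/mol too high.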